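`C[Si](C)(C)[N:5]=[N+:6]=[N-:4].CO[CH:2]=[CH2:1]`

Both reactions start from the same azide, `C[Si](C)(C)[N:5]=[N+:6]=[N-:4]`, with a trimethylsilyl group on N5, N6 in the middle of the chain and N4 at its far end. The alkene partner is what differs. Each alkene has a methylene end, C1, and a carbon with one substituent, C2. In `[CH2:1]=[CH:2]OC` an oxygen sits directly on C2 and carries a methyl group: this is the methoxy member. In `[CH2:1]=[CH:2]COC` a saturated carbon stands between that oxygen and C2: this is the methoxymethyl member. N5-C2 and N4-C1 form, closing a ring of five atoms. The changed group sits on an atom that gains a bond.

What should such a change do to the barrier? From these structures the forecaster reasoned that the oxygen on C2 would feed its lone pair into the double bond and push electron density onto C1. It expected this to raise the filled frontier orbital of the alkene and bring the barrier down noticeably. The forecaster thought the methoxymethyl group would act as an alkyl substituent behind its saturated carbon, with a barrier close to that of a plain terminal alkene. The forecaster concluded that the methoxy member would have the lower barrier, and it guessed a figure for the gap.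

The level is ωB97M-V/def2-TZVP//B3LYP-D3(BJ)/def2-SVP in the gas phase and the energies are given in electronic energy, unless something else is named; a barrier is counted from the separated molecules. The blind forecast that the methoxy member would have the lower barrier does not hold: the barrier in electronic energy above the separated molecules at ωB97M-V/def2-TZVP//B3LYP-D3(BJ)/def2-SVP in the gas phase for the methoxymethyl member, 22.1 kcal/mol, is lower than that for the methoxy member, 23.6 kcal/mol. On the size of the gap, the blind forecast of 4.0 kcal/mol for the gap by which the methoxy member would lie below the other, both barriers taken in electronic energy above the separated molecules at ωB97M-V/def2-TZVP//B3LYP-D3(BJ)/def2-SVP in the gas phase, came out 5.5 kcal/mol too large. In the calculation, the barrier in electronic energy above the separated molecules at ωB97M-V/def2-TZVP//B3LYP-D3(BJ)/def2-SVP in the gas phase of the methoxy member lies 1.5 kcal/mol above that of the methoxymethyl member. Next to this stands the pair of the geometry optimisation, where the barrier in electronic energy above the separated molecules at B3LYP-D3(BJ)/def2-SVP in the gas phase for the methoxymethyl member, 16.5 kcal/mol, and that for the methoxy member, 17.1 kcal/mol, are about the same.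

Now the transition states. Charges are IAO charges and bond orders are Wiberg bond orders in the IAO basis, at B3LYP-D3(BJ)/def2-SVP. How far along is each member there? The transition state is early in both members, and the two members are about the same in the mean share of their change in bond order that the two forming bonds have made and the charge on N4, all at the transition state.

How evenly do the two new bonds change in each member? The synchronicity at the transition state of the methoxy member, 0.88, is smaller than that at the transition state of the methoxymethyl member, 0.95.

Where does the step end? The reaction energy in electronic energy between the separate, relaxed molecules of the two sides at ωB97M-V/def2-TZVP//B3LYP-D3(BJ)/def2-SVP in the gas phase for the methoxymethyl member, -27.4 kcal/mol, is lower than that for the methoxy member, -25.8 kcal/mol.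

That leaves the charges on the reacting atoms. The changed group stands on C2, and the charge to ask about next sits on that atom. The charge on C2 at the transition state of the methoxy member, 0.10 e, is more positive than that at the transition state of the methoxymethyl member, -0.11 e. N5 is the nitrogen bound for C2, and the charge on N5 at the transition state of the methoxy member, -0.47 e, is more negative than that at the transition state of the methoxymethyl member, -0.44 e. The other new bond, N4-C1, ends at the methylene carbon. The charge on C1 at the transition state of the methoxy member, -0.35 e, is more negative than that at the transition state of the methoxymethyl member, -0.29 e.

Does the charge on C1 go along with the barrier here?

In this pair the lower barrier in electronic energy above the separated molecules at ωB97M-V/def2-TZVP//B3LYP-D3(BJ)/def2-SVP in the gas phase goes with the less negative charge on C1 at the transition state.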